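In the reaction as drawn, `CN1[CH2:6][CH:7]=[C:8](Cl)[CH2:9]1>>Cn1[cH:6][cH:7][c:8](Cl)[cH:9]1.[H][H]`, a methyl group sits on the ring nitrogen and a chlorine atom sits on C8. These are the two substituents of the ring other than hydrogen. The reactant, `CN1CC=C(Cl)C1`, is a five-membered ring of one nitrogen and four carbons, with one carbon-carbon double bond. The products are `Cn1ccc(Cl)c1` and `[H][H]`.

As drawn, from left to right, this step is a loss of dihydrogen from a five-membered ring (a 1,4-elimination across the ring).

The two carbons that give up hydrogen are C6 and C9. They are the two ring carbons bonded directly to the nitrogen, which stands between them and carries the methyl group. Each of them is a methylene carbon in the reactant, with two hydrogens, and one hydrogen on each is named here: H6 on C6 and H9 on C9. The other two ring carbons, C7 and C8, are the carbons of the drawn double bond. C7 carries one hydrogen and is bonded to C6. C8 carries the chlorine atom and is bonded to C9. The two carbons that give up hydrogen therefore have different neighbours as drawn: C9 stands next to the carbon bearing chlorine, and C6 stands next to the carbon bearing hydrogen.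

One bond forms and two break. H6-H9 forms between the two named hydrogens, which leave as one molecule of dihydrogen. H6-C6 breaks, and C9-H9 breaks in the same step. The ring bonds change with them. C6-C7 rises to a double bond, C8-C9 rises to a double bond, and C7-C8 drops to a single bond. The drawn double bond of the reactant thus gives way to two double bonds on either side of it. The remaining hydrogen on C6 and the remaining hydrogen on C9 stay in place, as does the hydrogen on C7. The methyl group stays on the nitrogen and the chlorine atom stays on C8. The product ring holds the same five atoms as the reactant ring.

Energies are electronic, at B3LYP-D3(BJ)/def2-SVP in the gas phase, counted from the minimum at the reactant end of the path; how far a bond has come means the share made of its change in Wiberg bond order between the path's two ends. The step has a barrier of 46.9 kcal/mol and a reaction energy of +4.6 kcal/mol. At the saddle point H6-H9 measures 1.11 Å (bond order 0.40), H6-C6 measures 1.51 Å (bond order 0.47) and C9-H9 measures 1.50 Å (bond order 0.48).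

On the mean the three forming and breaking bonds have come 46% of their way at the saddle point; the 128 steps of its class computed alike show a median of 47%, eight of ten between 45% and 55%: this step lies at the lower edge of that span, within a point of its end. Up to a reaction energy of +10.1 kcal/mol, their median, these steps make up the less uphill half, with saddle points at a median of 45%; the other half at 48%: in this class the bonds have come less far at the saddle points of the less uphill steps; this step is of the less uphill half. Three classes computed alike, in the order of their median reaction energies, each with that median and with the median of how far the bonds have come at its saddle points: 233 steps of the kind a 1,3-dipolar cycloaddition of a diazo compound to an alkyne: -44.0 kcal/mol, 27%; 32 steps of the kind a cycloreversion of a primary ozonide to a carbonyl oxide and a carbonyl compound: -10.1 kcal/mol, 54%; this step's own class, 128 steps: +10.1 kcal/mol, 47%. A next step of this step's class has 8 points to allow for around the class's median: eight of ten or more of its steps keep within that; less far the less uphill that next step is.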